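Which bonds does the step `CC1(CC#N)CC[C:3](=[O+:6][O-:2])[CH2:9]C1>>C[C@]1(CC#N)CC[C:3]([O:6][OH:2])=[CH:9]C1` make and break, and how high is its barrier? H9-O2 has to be made and H9-C9 has to be broken. The step drawn here, read from left to right, is a 1,4-shift of a hydrogen from the syn alkyl group of a carbonyl oxide to its end oxygen. The reactant `CC1(CC#N)CC[C:3](=[O+:6][O-:2])[CH2:9]C1` is a carbonyl oxide on a six-membered carbon ring. C3 is a ring carbon double-bonded to O6, which carries a formal positive charge and is singly bonded to O2, which carries a formal negative charge. C9 is a ring methylene next to C3, and H9 is one of its two hydrogens. The ring carbon opposite C3 bears a methyl group and a cyanomethyl group. The product `C[C@@]1(CC#N)C[CH:9]=[C:3]([O:6][OH:2])CC1` is a neutral hydroperoxide on a cyclohexene ring: O2 now bears the former H9, C9-C3 rises to a double bond, C3-O6 drops to a single bond, and the formal charges on O6 and O2 are gone. Both barriers are electronic energies in the gas phase, counted from the reactant at its lowest located minimum, on geometries from B3LYP-D3(BJ)/def2-SVP. -0.2 kcal/mol: by so much this step's barrier moves from B3LYP-D3(BJ)/def2-SVP, 14.3 kcal/mol, to ωB97M-V/def2-TZVP, 14.1 kcal/mol. For that change the class's median is 0.0 kcal/mol over 63 steps computed alike; eight of ten lie between -0.9 kcal/mol and +0.8 kcal/mol; this step lies inside that span. At 0.0 kcal/mol the class's median move adds little, so the allowance matters most; for a next step computed alike expect the barrier at ωB97M-V/def2-TZVP within 0.9 kcal/mol of its barrier at B3LYP-D3(BJ)/def2-SVP plus the class's median: of the steps counted, eight of ten or more bear that out. Taken as it is, this step's barrier at B3LYP-D3(BJ)/def2-SVP misses the one at ωB97M-V/def2-TZVP by 0.2 kcal/mol; counting the median in, the sum is 14.3 kcal/mol, the distance 0.2 kcal/mol: within the allowance. None of the 63 steps counted is this step.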